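I start from the drawing. The reactant is `COC(C)(C)CN(C)N`, and with labels it is `C[O:7][C:9](C)(C)[CH2:4][N:6](C)N`. C9 is a carbon with four heavy neighbours: two methyl groups, the methoxy oxygen O7 and the methylene carbon C4. C4 in turn holds N6, the nitrogen that also carries a methyl group and an amino group.

Now the product, `C[O:7][CH2:4][C:9](C)(C)[N:6](C)N`. O7 sits on C4. N6 sits on C9. The two heteroatoms have traded places across the carbon-carbon link between C9 and C4, which stays as it is.

I list the bonds. C9-N6 forms. C4-O7 forms. C9-O7 breaks. C4-N6 breaks. Two bonds form and two break. The reacting atoms are C9, C4, N6 and O7, and at the transition state they make a ring of four atoms.

How high is the climb for such a swap? I have nothing of my own for this molecule yet. I look for relatives.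

The class is defined by the bonds that form and break (C9-N6 and C4-O7 form, and C9-O7 and C4-N6 break), by one reactant molecule and by the RGD1 data set, computed anew at B3LYP-D3(BJ)/def2-SVP; nothing else is shared by rule. The numbers of the class are counted over the 52 reactions of this class from the RGD1 data set that we have computed anew, each with a path of our own that joins its two ends.

Before I lean on that set, I fix the convention: barriers are counted from the minimum at the reactant end of the path; unless something else is named they are given in electronic energy, in the gas phase, at ωB97M-V/def2-TZVP//B3LYP-D3(BJ)/def2-SVP.

How close does such a card come over its own members? The check over the set yields a mean absolute error of 4.8 kcal/mol for the card's own estimate of the barrier in electronic energy (the median of the other members), each member left out in turn.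

That is the yardstick. Now the anchor itself. The set has a median barrier of the class of 80.5 kcal/mol in electronic energy above the minimum at the reactant end of the path. It is a median, and it is not this reaction's barrier. Beside it stands a median reaction energy of the class of 0.1 kcal/mol in electronic energy.

What does the card say for my molecule? Here the class card's estimate of 80.6 kcal/mol for the barrier in electronic energy above the minimum at the reactant end of the path at ωB97M-V/def2-TZVP//B3LYP-D3(BJ)/def2-SVP in the gas phase, made without this reaction, came out 1.9 kcal/mol too high.

The saddle point of this reaction itself stands at a barrier of 78.7 kcal/mol in electronic energy above the minimum at the reactant end of the path at ωB97M-V/def2-TZVP//B3LYP-D3(BJ)/def2-SVP in the gas phase. For the two ends, the same path has a reaction energy of 1.8 kcal/mol in electronic energy between the minima at the two ends of the path at ωB97M-V/def2-TZVP//B3LYP-D3(BJ)/def2-SVP in the gas phase.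

Energies done. I move to the geometry of the four-atom ring. Where do the four distances stand at the saddle point?

I take the oxygen side. The set shows a median C4-O7 length of 2.27 Å at the transition states of the class and a 90th-percentile C4-O7 length of 2.43 Å. For my case, the class card's estimate of 2.27 Å for C4-O7 at the transition state, made without this reaction, came out exactly right. The other oxygen contact is C9-O7, and the class card's estimate of 2.32 Å for C9-O7 at the transition state, made without this reaction, came out 0.08 Å too short. Side by side, C4-O7 at the transition state, 2.27 Å, is shorter than C9-O7, 2.40 Å.

Now the nitrogen side. The set shows a median C4-N6 length of 1.68 Å at the transition states of the class and a 10th-percentile C4-N6 length of 1.59 Å. For C4-N6 in my molecule, the class card's estimate of 1.68 Å for C4-N6 at the transition state, made without this reaction, came out 0.10 Å too long. For the new nitrogen contact, the class card's estimate of 1.69 Å for C9-N6 at the transition state, made without this reaction, came out 0.03 Å too short.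

I collect the calculated geometry in one place: the optimised saddle point has lengths of 1.72 Å for C9-N6 and 2.27 Å for C4-O7 and 2.40 Å for C9-O7 and 1.58 Å for C4-N6 at the transition state.

Lengths alone do not tell me how far a bond has changed. For that I need a scale: the bond orders are of Wiberg's kind, in the IAO basis, at B3LYP-D3(BJ)/def2-SVP.

Which of the two bonds at C9 has come further? On that scale, C9-O7 is further along than C9-N6 at the transition state. And of the two bonds to nitrogen? There, at the transition state, C4-N6 is less advanced than C9-N6. And of the two bonds to oxygen? C9-O7 is further along than C4-O7 at the transition state. Where on the path does the saddle point lie overall? By the same scale, the transition state is central.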